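`O=[C:2](C(F)(F)F)[O-:6].C/C=C/[CH2:8][Br:3]`

Two bonds carry this case: O6-C8 forms and C8-Br3 breaks. The reaction as drawn is `O=[C:2](C(F)(F)F)[O-:6].C/C=C/[CH2:8][Br:3]>>C/C=C/[CH2:8][O:6][C:2](=O)C(F)(F)F.[Br-:3]`. The oxygen O6 belongs to the carboxylate `O=[C:2](C(F)(F)F)[O-:6]`, where it bears the formal negative charge and is attached to C2, the carbon that also holds the carbonyl oxygen and the trifluoromethyl group. The carbon C8 is the methylene end of `C/C=C/[CH2:8][Br:3]`; it is bonded to Br3 on one side and to the alkene carbon on the other. In the products the methylene carbon has exchanged its partner: the ester is `C/C=C/[CH2:8][O:6][C:2](=O)C(F)(F)F`, and the negative charge leaves with `[Br-:3]`.

The drawn structures fix what changes and leave the manner of the change open. Where along the path does the transition state lie? How high is it? Do the two bonds at C8 change together, or one after the other? These are matters for the computed path, and two conventions are needed to read it. On the energies: energies are given in electronic energy at B3LYP-D3(BJ)/ma-def2-SVP (with p functions on hydrogen) in a conductor-like polarizable continuum model of acetonitrile, unless something else is named, and a barrier is counted from the complex of the two partners; the geometries were optimised in that medium too. On the bonds: by bond order is meant the Wiberg bond order in the IAO basis, by charge the IAO charge.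

The place to look is the methylene carbon itself, with the incoming oxygen on one hand and the departing bromine on the other. Midway through the region of interest the two distances and their bond orders can be set side by side: at 50% of the stretch of the path in which the bonds change the electronic energy at B3LYP-D3(BJ)/ma-def2-SVP (with p functions on hydrogen) in a conductor-like polarizable continuum model of acetonitrile is 11.3 kcal/mol above the complex of the two partners, with O6-C8 at 2.29 Å (bond order 0.17), C8-Br3 at 2.70 Å (0.33).

The location of the saddle point is the next matter, and here the transition state comes at 54% of the stretch of the path in which the bonds change. For its height the path yields an 11.4 kcal/mol barrier in electronic energy above the complex of the two partners at B3LYP-D3(BJ)/ma-def2-SVP (with p functions on hydrogen) in a conductor-like polarizable continuum model of acetonitrile. A single-point evaluation on the same geometries gives a 16.8 kcal/mol barrier in electronic energy above the complex of the two partners at ωB97M-V/def2-TZVP//B3LYP-D3(BJ)/ma-def2-SVP (with p functions on hydrogen) in a conductor-like polarizable continuum model of acetonitrile. Both values refer to the same structures, and the discussion of the path keeps to the energies of the geometry optimisation.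

Beyond the saddle point, attention turns to what remains of the contact between C8 and Br3 and to how the ester linkage at O6 stands. Close to the product end of the stretch, at 98% of the stretch of the path in which the bonds change the electronic energy at B3LYP-D3(BJ)/ma-def2-SVP (with p functions on hydrogen) in a conductor-like polarizable continuum model of acetonitrile is 0.3 kcal/mol below the complex of the two partners, with O6-C8 at 1.59 Å (bond order 0.75), C8-Br3 at 3.23 Å (0.03).

What is shown, then, is a set of positions, energies and bond orders for a single substitution at one carbon; no statement about related substrates is made. There remains the question of sequence at C8, which the analysis of the bond changes settles directly: along the path C8-Br3 changes before O6-C8.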